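Two bonds have to be made and two broken in `C1COC([CH2:5][OH:6])O1.C1CC1[N:3]=[CH2:7]>>C1COC([CH:5]=[O:6])O1.C1CC1[NH:3][CH3:7]`: H5-C7 and H6-N3 form, H5-C5 and O6-H6 break. The step drawn here, read from left to right, is an uncatalysed transfer of two hydrogens from an alcohol to an imine. On the left, C5 carries O6 and is joined to a five-membered ring with two oxygens in it. N3 carries a three-membered carbon ring and is drawn with a double bond to C7. H5 travels from carbon to carbon, and H6 travels from oxygen to nitrogen. C5-O6 rises to a double bond and C7-N3 drops to a single bond.

Reading this as a bench chemist, I want three things from the calculation. How high is the saddle point of this step? What energy separates the two sides? How far do those numbers differ from one level of theory to the next?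

The saddle point and the minima on both sides were optimised at B3LYP-D3(BJ)/def2-SVP, and each further level below is a single point on those geometries. The setting, unless another is named: electronic energy, B3LYP-D3(BJ)/def2-SVP, the gas phase, with a barrier measured from the separated molecules. The calculation arrives at a barrier that comes to 18.8 kcal/mol above the separated molecules, in electronic energy at B3LYP-D3(BJ)/def2-SVP in the gas phase. Between the two sides it finds a reaction energy of -0.6 kcal/mol between the separate, relaxed molecules of the two sides, in electronic energy at B3LYP-D3(BJ)/def2-SVP in the gas phase.

Now keep those geometries and turn to B3LYP/6-31G(d). What does the climb come to there? On those geometries the calculation yields a barrier that comes to 27.5 kcal/mol above the separated molecules, in electronic energy at B3LYP/6-31G(d)//B3LYP-D3(BJ)/def2-SVP in the gas phase. For the two sides the figure is a reaction energy of -1.6 kcal/mol between the separate, relaxed molecules of the two sides, in electronic energy at B3LYP/6-31G(d)//B3LYP-D3(BJ)/def2-SVP in the gas phase. Set against B3LYP-D3(BJ)/def2-SVP, B3LYP/6-31G(d)//B3LYP-D3(BJ)/def2-SVP raises the barrier, counted from the separated molecules, by 8.7 kcal/mol; both barriers are in electronic energy in the gas phase.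

The same basis set, now with the dispersion term, is B3LYP-D3(BJ)/6-31G(d). How high is the saddle point there? The answer is a barrier that comes to 20.7 kcal/mol above the separated molecules, in electronic energy at B3LYP-D3(BJ)/6-31G(d)//B3LYP-D3(BJ)/def2-SVP in the gas phase. The two sides stand apart by a reaction energy of -1.6 kcal/mol between the separate, relaxed molecules of the two sides, in electronic energy at B3LYP-D3(BJ)/6-31G(d)//B3LYP-D3(BJ)/def2-SVP in the gas phase. Set against B3LYP-D3(BJ)/def2-SVP, B3LYP-D3(BJ)/6-31G(d)//B3LYP-D3(BJ)/def2-SVP raises the barrier, counted from the separated molecules, by 1.9 kcal/mol; both barriers are in electronic energy in the gas phase.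

The basis set of the optimisation returns in PBE0-D3(BJ)/def2-SVP, under another functional. What does the step cost here? On the same geometries the step shows a barrier that comes to 17.7 kcal/mol above the separated molecules, in electronic energy at PBE0-D3(BJ)/def2-SVP//B3LYP-D3(BJ)/def2-SVP in the gas phase. The two sides come out with a reaction energy of -0.9 kcal/mol between the separate, relaxed molecules of the two sides, in electronic energy at PBE0-D3(BJ)/def2-SVP//B3LYP-D3(BJ)/def2-SVP in the gas phase. Set against B3LYP-D3(BJ)/def2-SVP, PBE0-D3(BJ)/def2-SVP//B3LYP-D3(BJ)/def2-SVP lowers the barrier, counted from the separated molecules, by 1.1 kcal/mol; both barriers are in electronic energy in the gas phase.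

The final level, ωB97X-D/6-311+G(d,p), has both another functional and another basis set. What are the two numbers there? The saddle point comes out with a barrier that comes to 27.1 kcal/mol above the separated molecules, in electronic energy at ωB97X-D/6-311+G(d,p)//B3LYP-D3(BJ)/def2-SVP in the gas phase. Between the two sides stands a reaction energy of -1.1 kcal/mol between the separate, relaxed molecules of the two sides, in electronic energy at ωB97X-D/6-311+G(d,p)//B3LYP-D3(BJ)/def2-SVP in the gas phase. Set against B3LYP-D3(BJ)/def2-SVP, ωB97X-D/6-311+G(d,p)//B3LYP-D3(BJ)/def2-SVP raises the barrier, counted from the separated molecules, by 8.3 kcal/mol; both barriers are in electronic energy in the gas phase.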